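Read the structures as drawn. The reactant is `C[C:9](=[O:5])[N:6](O)[C:2]#N`. C9 carries a methyl group and the carbonyl oxygen O5, and it is bonded to N6. N6 bears a hydroxyl group and the cyano group, whose carbon is C2. The product is `C/[C:9]([O:5][C:2]#N)=[N:6]\O`. There the cyano group sits on O5, and N6 keeps its hydroxyl group.

Which bonds must change? O5-C2 forms. N6-C2 breaks. C9-N6 rises to a double bond, and C9-O5 drops to a single bond. O5 and N6 are both joined to C9, so the cyano carbon moves from one neighbour of C9 to the other. At the transition state the reacting atoms form a ring of four atoms: C9, O5, C2 and N6.

What would one expect from the structures alone? The forecaster reasoned that the cyano carbon could accept a bond from a lone pair of the carbonyl oxygen, while the cyano nitrogen would take up the extra density. It reasoned that the new bond to oxygen would therefore change before the old bond to nitrogen. The forecaster expected one saddle point with no intermediate, since the four-membered ring was thought to be unable to keep a trigonal adduct. It reasoned that bending the cyano group and partly breaking the bond to the amide nitrogen would be costly, so the barrier was expected to be high. The forecaster judged that the saddle point would lie in the middle of the path.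

Two conventions are needed for the walk along the path. For the energies, the level is B3LYP-D3(BJ)/def2-SVP in the gas phase and the energies are given in electronic energy, unless something else is named; a barrier is counted from the minimum at the reactant end of the path. For the bonds, the bond orders are of Wiberg's kind, in the IAO basis.

Where do the atoms stand near the start of the stretch? Look at the distance from O5 to the cyano carbon, and at the bond that still ties this carbon to N6: at 5% of the stretch of the path in which the bonds change the electronic energy at B3LYP-D3(BJ)/def2-SVP in the gas phase is 20.4 kcal/mol above the minimum at the reactant end of the path, with O5-C2 at 2.11 Å (bond order 0.08), N6-C2 at 1.40 Å (1.05).

Next, look at the same two contacts in the middle of the stretch, where C2 has both O5 and N6 as neighbours. In the calculation, at 50% of that stretch the energy is 52.8 kcal/mol, with O5-C2 at 1.57 Å (bond order 0.65), N6-C2 at 1.66 Å (0.62).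

Where does the transition state lie? The transition state comes at 51% of the stretch of the path in which the bonds change. On its position, the blind forecast that the transition state would be central holds: judged by how far the bond changes have come, the transition state is central.

Does the path pass through any intermediate? The forecast that the path would run in one stage holds: the path runs in one stage.

Now the sequence of the two bonds at C2. O5-C2 is half changed at 45% of the stretch of the path in which the bonds change, and N6-C2 is half changed at 53% of that stretch. The blind forecast that O5-C2 would change before N6-C2 along the path has the numbers leaning in its favour: they put O5-C2 ahead, though not by enough on every measure for a firm call.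

How high is the climb? The path has a 52.8 kcal/mol barrier in electronic energy above the minimum at the reactant end of the path at B3LYP-D3(BJ)/def2-SVP in the gas phase. A second level on the same geometries gives a 51.0 kcal/mol barrier in electronic energy above the minimum at the reactant end of the path at ωB97M-V/def2-TZVP//B3LYP-D3(BJ)/def2-SVP in the gas phase. As to the height, the blind forecast of 34.0 kcal/mol for the barrier in electronic energy above the minimum at the reactant end of the path at B3LYP-D3(BJ)/def2-SVP in the gas phase lies 18.8 kcal/mol under the calculated value.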